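`CC(=O)N(C)c1ccc[n:2][c:8]1[N:9]=[N+:6]=[N-:7]>>CC(=O)N(C)c1ccc[n:2]2[c:8]1[n:9][n:6][n:7]2`

`C[Si](C)(C)Cc1ccc[n:2][c:8]1[N:9]=[N+:6]=[N-:7]>>C[Si](C)(C)Cc1ccc[n:2]2[c:8]1[n:9][n:6][n:7]2`

The two reactions drawn here belong to one class: read from left to right, each is an azide-tetrazole ring closure. The single change between the two structures is the substituent on the pyridine ring. In the acetyl(methyl)amino member, this substituent is a nitrogen atom bonded to the ring, to a methyl group and to an acetyl group. In the (trimethylsilyl)methyl member, it is a methylene group bonded to the ring and to a silicon atom that bears three methyl groups. Each reactant otherwise has the same skeleton: a pyridine with an azide group on C8, the ring carbon bonded to the ring nitrogen N2. The azide chain runs from N9, attached to C8, through N6 to the terminal N7. The changed group stands on the ring carbon adjacent to C8, an atom that gains no bond, and it stays there in the product. Both reactions make one new bond: N2-N7 forms, and no bond breaks. C8-N9 gains double-bond character. Each product contains a five-membered tetrazole ring of four nitrogen atoms and one carbon atom, fused to the six-membered ring through a shared carbon-nitrogen bond.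

Both members' barriers are counted from the reactant at its lowest located minimum; the barriers are given in electronic energy, in the gas phase; gaps of 1.0 kcal/mol or less are left uncalled; the energies at both levels rest on the geometries optimised at B3LYP-D3(BJ)/def2-SVP. The acetyl(methyl)amino member's barrier stands at 23.7 kcal/mol and the (trimethylsilyl)methyl member's at 23.4 kcal/mol at M06-2X/def2-TZVP; at 0.3 kcal/mol apart the two are too close to call. The barriers at ωB97M-V/def2-TZVP are 21.1 kcal/mol for the acetyl(methyl)amino member and 19.9 kcal/mol for the (trimethylsilyl)methyl member; the (trimethylsilyl)methyl member's is the lower by 1.2 kcal/mol. The barriers move by -2.6 kcal/mol for the acetyl(methyl)amino member and by -3.5 kcal/mol for the (trimethylsilyl)methyl member between M06-2X/def2-TZVP and ωB97M-V/def2-TZVP; the gap, the (trimethylsilyl)methyl member's barrier less the acetyl(methyl)amino member's, goes from -0.3 kcal/mol to -1.2 kcal/mol: a move of 0.9 kcal/mol. Across 424 counted pairs of 368 reactions in this class, a single barrier moves by a median of 3.5 kcal/mol, the gap of a pair by a median of 0.1 kcal/mol, signs left aside; eight of ten gaps stay within 0.1 kcal/mol; among the 58 pairs with a called gap at M06-2X/def2-TZVP the order is the same at ωB97M-V/def2-TZVP for 51, the other way round for none and too close to call for 7; this pair is among those counted. If a further pair of this class is in question, the gap at ωB97M-V/def2-TZVP is usually found within 0.1 kcal/mol of the gap at M06-2X/def2-TZVP; a single barrier is another matter: its median move, 3.5 kcal/mol, is at least twice the gap's, 0.1 kcal/mol; these numbers leave aside how near either level comes to the truth. Here the gap moves by 0.9 kcal/mol, which is beyond the allowance of 0.1 kcal/mol; and an order that cannot be called at M06-2X/def2-TZVP is called at ωB97M-V/def2-TZVP: the lower barrier is the (trimethylsilyl)methyl member's.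

How often such an estimate holds was counted on some computed cases of the class; for further cases it may hold less often.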